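Bonds to make and break in `CC(=O)/[CH:8]=[S+:4]/[O-:5].COC(=O)C[C:6]#[CH:3]>>COC(=O)C[C:6]1=[CH:3][C@@H:8](C(C)=O)[S:4][O:5]1`: C8-C3 and O5-C6 form, and C8-S4 drops to a single bond. The step drawn here, read from left to right, is a 1,3-dipolar cycloaddition of a sulfine (a thiocarbonyl oxide) to an alkyne. This sulfine has two forms, and this step starts from the one with the larger group on carbon across from the oxygen; its barrier and reaction energy count from that form alone. Partner A is `CC(=O)/[CH:8]=[S+:4]/[O-:5]`, which bears S4, O5 and C8, and partner B is `[CH:3]#[C:6]CC(=O)OC`, which bears C3 and C6.

C3-C6 is drawn as a triple bond on the left and as a double bond on the right. C8 carries the acetyl group and one hydrogen. C3 carries one hydrogen, and C6 carries the methylene that leads to the methyl ester group. The product ring has five atoms: O5, C6, C3, C8 and S4.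

Open points to work through: how far apart are the reacting ends at the saddle point, how far has each bond come, which partner hands over electrons, what does bending each partner cost, how high is the climb, and where does the step end?

Geometry comes up next. The optimised saddle point has a single imaginary frequency of 458i cm-1 and shows C8-C3 at 2.12 Å and O5-C6 at 2.22 Å at the transition state. The closed ring has C8-C3 measuring 1.51 Å at the product end of the path and O5-C6 measuring 1.36 Å.

How far has each bond come? By bond order is meant the Wiberg bond order in the IAO basis, by charge the IAO charge, at B3LYP-D3(BJ)/def2-SVP. The bond order of C8-C3 at the transition state, 0.38, is larger than that of O5-C6, 0.27. In the progress of these bonds, on average the two forming bonds stand at 32% of their change in bond order at the transition state. Among the bonds already in place, the same structure has C3-C6 with a bond order of 2.46, C8-S4 with a bond order of 1.29 and S4-O5 with a bond order of 1.17. Where between reactant and product does this lie? This is an early transition state, and along the path the bonds change in one stage.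

Which partner hands over electrons? Partner B has given up 0.10 e of charge at the transition state, and partner A has taken up 0.10 e of charge at the transition state. Atom by atom, the alkyne carbon that meets O5 carries -0.03 e on C6 at the reactant end of the path and 0.07 e on C6 at the transition state. Now the orbitals and energies. Energies are given in free energy (low modes after Grimme, 1 atm) at ωB97X-D/def2-SVP//B3LYP-D3(BJ)/def2-SVP in the gas phase and a barrier is counted from the separated molecules, unless something else is named. For the two possible orbital pairings, the gap from the HOMO of partner A to the LUMO of partner B at B3LYP-D3(BJ)/def2-SVP, 7.5 eV, is larger than the gap from the HOMO of partner B to the LUMO of partner A at B3LYP-D3(BJ)/def2-SVP, 4.1 eV.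

How high is the climb? The calculation gives a barrier of 29.3 kcal/mol at ωB97X-D/def2-SVP//B3LYP-D3(BJ)/def2-SVP in the gas phase, in free energy (low modes after Grimme, 1 atm), above the separated molecules. What does it cost to bend each partner into shape? The electronic distortion energy of partner A at B3LYP-D3(BJ)/def2-SVP in the gas phase, 14.2 kcal/mol, is larger than that of partner B, 9.4 kcal/mol. The 14.2 kcal/mol of electronic energy to distort partner A, the 9.4 kcal/mol of electronic energy to distort partner B and the electronic interaction energy of -14.9 kcal/mol between them add up to the barrier of 8.7 kcal/mol in electronic energy above the separated molecules at B3LYP-D3(BJ)/def2-SVP in the gas phase.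

Where does the step end? The ring closes with a -53.5 kcal/mol reaction energy at ωB97X-D/def2-SVP//B3LYP-D3(BJ)/def2-SVP in the gas phase, in free energy (low modes after Grimme, 1 atm), between the separate, relaxed molecules of the two sides. A basis as small as def2-SVP describes oxidised sulfur poorly. For steps of this kind the more reliable ωB97M-V/def2-TZVP puts the reaction energy about 16 kcal/mol higher than ωB97X-D/def2-SVP does, which would make it about -38 kcal/mol in free energy for this step. On the same geometries ωB97M-V/def2-TZVP puts this step's barrier 3.9 kcal/mol higher than ωB97X-D/def2-SVP does.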